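`C/[N+:9]([CH2-:3])=[CH:2]\C.C[C:6]#[C:8]c1ccoc1`

How do these two molecules become a five-membered ring, bond by bond?

Let us begin with the ring of atoms in which the bonds change. It holds five atoms: N9, C2 and C3 from the ylide, C6 and C8 from the alkyne. The reaction as drawn is `C/[N+:9]([CH2-:3])=[CH:2]\C.C[C:6]#[C:8]c1ccoc1>>C[N:9]1[CH2:3][C:6](C)=[C:8](c2ccoc2)[C@H:2]1C`. The step drawn here, read from left to right, is a 1,3-dipolar cycloaddition of an azomethine ylide to an alkyne.

Now read the left side slowly, atom by atom. N9 carries a methyl group and a formal positive charge. It is double-bonded to C2, which bears a methyl group and one hydrogen, and single-bonded to C3, a methylene end with a formal negative charge. So the ylide brings two carbon ends, C2 and C3, with N9 between them. In the alkyne, a triple bond joins C6 and C8; C6 bears a methyl group, and C8 bears the furan ring.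

Now the right side. C2 is bonded to C8 and C3 is bonded to C6, so a ring closes through N9. Two bonds form: C2-C8 and C3-C6. C2-N9 drops to a single bond, and N9 carries no formal charge on this side. C8-C6 is drawn double here, inside the new ring, with the methyl group still on C6 and the furan ring still on C8. C2 is now a stereocentre, as the drawing marks it.

All of that you can read from the structures. The energies and the distances along the way come from the calculation. Here the level is B3LYP-D3(BJ)/def2-SVP in the gas phase, energies are told in electronic energy and a barrier is measured from the complex of the two partners, save where something else is named. By bond order is meant the Wiberg bond order in the IAO basis.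

How high is the barrier? The calculation finds a barrier of 3.0 kcal/mol in electronic energy above the complex of the two partners at B3LYP-D3(BJ)/def2-SVP in the gas phase. A second level gives a barrier of 4.7 kcal/mol in electronic energy above the complex of the two partners at ωB97M-V/def2-TZVP//B3LYP-D3(BJ)/def2-SVP in the gas phase.

Where does the transition state lie? The transition state is reached at 26% of the stretch of the path in which the bonds change. Judged by how far the bond changes have come at the transition state, 18% on average (under 40% early, over 60% late), the transition state is early; the per cent of the stretch says where it lies on the way, which is another measure. Along the path the bonds change in one stage.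

At a point on the climb, how far apart do C2 and C8 stand, and C3 and C6? 25% into the stretch of the path in which the bonds change, the electronic energy at B3LYP-D3(BJ)/def2-SVP in the gas phase stands at 3.0 kcal/mol above the complex of the two partners; C2-C8 is 2.68 Å long (bond order 0.13), C3-C6 is 2.44 Å long (0.21).

And at a point past the barrier, what do the same atoms show? 98% into that stretch the energy stands at -54.3 kcal/mol; C2-C8 is 1.68 Å long (bond order 0.89), C3-C6 is 1.55 Å long (0.97). The path goes on beyond the point at 98% of that stretch: the energy there is still 19.9 kcal/mol above the minimum at the product end of the path. The step has a reaction energy that comes to -74.2 kcal/mol in electronic energy between the minima at the two ends of the path at B3LYP-D3(BJ)/def2-SVP in the gas phase.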